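Two bonds have to be made in `COC[C:6](=[O:4])[CH:8]=[C:5]=[O:9].C[C:3]#[CH:10]>>COC[c:6]1[o:4][c:3](C)[cH:10][c:5](=[O:9])[cH:8]1`: O4-C3 forms and C5-C10 forms. I see no bond that breaks outright. The other changes are changes of bond order, and I go through them one at a time. O4-C6 drops to a single bond. C8-C5 drops to a single bond. C6-C8 rises to a double bond. C3-C10 stops being a triple bond and ends as a double bond in the ring.

Now the partners. O4 is the carbonyl oxygen on C6, and C5 is the ketene carbon that carries O9. The methyl group stands on C3, and C10 carries the terminal hydrogen of the alkyne. The methoxymethyl group stays on C6. The product is a ring of six atoms, five carbons and one oxygen.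

As drawn, from left to right, this step is a [4+2] cycloaddition of an alpha-oxoketene with an alkyne to a 4H-pyran-4-one.

That leaves my questions. How high is the saddle point? Is that one number, or does it move with the method? What does a surrounding solvent do to it? Where does the path end?

I fix my convention before I touch an energy. What follows is electronic energy at ωB97M-V/def2-TZVP on geometries from B3LYP-D3(BJ)/def2-SVP in the gas phase wherever nothing else is named, with each barrier counted from the separated molecules. I write down the main number: the step carries a barrier of 21.3 kcal/mol in electronic energy above the separated molecules at ωB97M-V/def2-TZVP//B3LYP-D3(BJ)/def2-SVP in the gas phase.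

Now I keep the geometries and change the method. On the geometries optimised at B3LYP-D3(BJ)/def2-SVP, the saddle point's and those of the minima on both sides, the barrier in electronic energy above the separated molecules in the gas phase comes to 14.4 kcal/mol at B3LYP-D3(BJ)/def2-SVP, 12.6 kcal/mol at B3LYP-D3(BJ)/6-31G(d), 18.9 kcal/mol at ωB97X-D/def2-SVP and 21.3 kcal/mol at ωB97M-V/def2-TZVP. I take the shifts one by one. Going from B3LYP-D3(BJ)/def2-SVP to B3LYP-D3(BJ)/6-31G(d)//B3LYP-D3(BJ)/def2-SVP, in electronic energy in the gas phase, lowers the barrier, counted from the separated molecules, by 1.8 kcal/mol. Next, going from B3LYP-D3(BJ)/def2-SVP to ωB97X-D/def2-SVP//B3LYP-D3(BJ)/def2-SVP, in electronic energy in the gas phase, raises the barrier, counted from the separated molecules, by 4.5 kcal/mol.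

Solvent comes last: two solvents, with two continuum models each. Going from the gas phase to a conductor-like polarizable continuum model of acetonitrile at B3LYP-D3(BJ)/def2-SVP, in electronic energy, raises the barrier, counted from the separated molecules, by 2.9 kcal/mol. With the second model, going from the gas phase to the SMD (solvation model based on density) continuum model of acetonitrile at B3LYP-D3(BJ)/def2-SVP, in electronic energy, raises the barrier, counted from the separated molecules, by 2.9 kcal/mol. I turn to the other solvent. Going from the gas phase to a conductor-like polarizable continuum model of toluene at B3LYP-D3(BJ)/def2-SVP, in electronic energy, raises the barrier, counted from the separated molecules, by 1.6 kcal/mol. With its second model, going from the gas phase to the SMD (solvation model based on density) continuum model of toluene at B3LYP-D3(BJ)/def2-SVP, in electronic energy, raises the barrier, counted from the separated molecules, by 1.7 kcal/mol.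

That leaves the end of the path. The step ends with a -52.2 kcal/mol reaction energy in electronic energy between the minima at the two ends of the path at ωB97M-V/def2-TZVP//B3LYP-D3(BJ)/def2-SVP in the gas phase. The path also shows a -55.4 kcal/mol reaction energy in electronic energy between the minima at the two ends of the path at B3LYP-D3(BJ)/def2-SVP in the gas phase.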